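An ethyl ester group and a methylene carbon stand next to the reacting atoms in `CCOC(=O)[CH2:7][N+:2]#[C-:6]>>CCOC(=O)[CH2:7][C:6]#[N:2]`.

The step drawn here, read from left to right, is a rearrangement of an isocyanide to a nitrile.

What sits on C7? This carbon carries two hydrogens and has two further neighbours. One is the carbonyl carbon of the ester group, the other is N2. The ester group has its carbonyl oxygen, its second oxygen and its ethyl group, and all of these are drawn alike on both sides of the arrow. None of their bonds appears among those that change.

What sits on N2 and C6? N2 bears C7 and is joined to C6 by a triple bond, and it carries a formal positive charge. C6 is the terminal atom of the chain: its sole neighbour is N2, it bears no hydrogen, and it carries a formal negative charge. The two formal charges cancel, and the molecule as drawn is neutral. Neither structure contains a ring.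

Which bonds change? There are two. C7-C6 forms and C7-N2 breaks. The carbon-nitrogen triple bond is drawn on both sides of the arrow, and its two atoms stay joined to each other. The change lies in which of the two atoms holds C7. A single molecule is drawn on each side, with the same atoms in both.

What is new in the product? The new bond is C7-C6. C7 now bears the ester group, its two hydrogens and C6. C6 bears C7 and N2, and N2 is the terminal atom, with C6 as its only neighbour. The formal charges are gone, and a cyano group stands on the methylene carbon.

B3LYP-D3(BJ)/def2-SVP for energies, geometries and harmonic frequencies alike, an ideal gas at 298.15 K and 1 atm; in this class one molecule passes through the saddle point, and barriers count from the reactant at its lowest located minimum. A Gibbs free energy of activation adds to the electronic barrier the changes in zero-point energy, thermal enthalpy and, times minus the temperature, entropy. 43.6 kcal/mol in electronic energy, 42.0 kcal/mol in free energy: a correction of -1.6 kcal/mol. In the 192 reactions counted for this class the median correction is -1.5 kcal/mol, four in five from -1.9 kcal/mol to -1.3 kcal/mol; here it lies inside that range. What to try on a further reaction of the class: take off 1.5 kcal/mol, allow a margin of 0.4 kcal/mol; at least four cases in five stayed inside that. What the median correction gives here, 42.1 kcal/mol, misses the computed 42.0 kcal/mol by 0.1 kcal/mol: inside the margin.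

How often such an estimate holds was counted on some computed cases of the class; for further cases it may hold less often.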